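The bonds at stake appear in the reaction `C[C@@H](Oc1ccccc1)[CH:5]=[O+:2][BH3-:3]>>C[C@@H](Oc1ccccc1)[CH2:5][O:2][BH2:3]`: H3-C5 forms and B3-H3 breaks, a hydride passing from boron to the carbonyl carbon, and C5-O2 drops to a single bond in the same step. The reactant is one molecule, an aldehyde with a borane unit attached to its carbonyl oxygen. O2 stands between C5 and B3, doubly bonded to C5 and singly bonded to B3. The drawing places a formal positive charge on O2 and a formal negative charge on B3. Boron carries three hydrogens, H3 among them. C5 carries one hydrogen of its own and is joined to a saturated stereocentre. That neighbouring carbon bears a methyl group, a hydrogen and a phenoxy group, whose oxygen links it to an unsubstituted benzene ring. The product is a neutral alkoxyborane: C5 is now a methylene carbon bearing the former H3, B3 bears two hydrogens besides O2, and neither O2 nor B3 has a formal charge.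

A card (the numbers of one class's reactions, counted together) of this reaction's class rests on 37 reactions that we have computed ourselves; each is, as drawn, a hydride shift from boron to carbon in the Lewis adduct of a borane and a carbonyl compound; they all start from the adduct of an aldehyde whose formyl group stands on a saturated carbon, and borane or dimethylborane, and have their barrier counted from that adduct, not from the free reactants. The setting: electronic energy, ωB97M-V/def2-TZVP//B3LYP-D3(BJ)/def2-SVP, the gas phase; a barrier is measured from the minimum at the reactant end of the path. The card's barriers: median 13.3 kcal/mol; eight in ten from 11.0 kcal/mol to 14.1 kcal/mol. For a member left out, the estimate by the others' median lies 0.9 kcal/mol from its calculated barrier on the mean; it comes within two kcal/mol for 86% of the members. Estimated from the other members alone, this reaction's barrier is 13.3 kcal/mol. 13.5 kcal/mol is the barrier from this reaction's own calculation. Of the card's barriers eight in ten fill a range, and this one lies inside it. The estimate stands 0.2 kcal/mol too low, which is smaller than the 0.9 kcal/mol that the card errs by on the mean. At the saddle point, H3-C5 spans 1.94 Å to 2.12 Å over the card's middle eight tenths, is estimated at 2.08 Å and calculated at 2.03 Å; B3-H3 spans 1.24 Å to 1.26 Å over the card's middle eight tenths, is estimated at 1.24 Å and calculated at 1.25 Å.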